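Which groups sit on the reacting atoms of `C[n:8]1[n:9][n:4][c:2](-c2ccc(-c3ccco3)cc2)[n:1]1>>C[N-:8][N+:1]#[C:2]c1ccc(-c2ccco2)cc1.[N:9]#[N:4]`? As drawn, from left to right, this step is a loss of dinitrogen from a 2,5-disubstituted tetrazole to a nitrile imine.

A methyl group sits on N8. An aryl group sits on C2: a benzene ring, bound to C2 through one of its carbons, that carries a furan ring at the para position. The furan ring is bound through the carbon next to its oxygen. N1, N4 and N9 carry no substituent, and each of them is bonded only to its two ring neighbours.

How is the ring of the reactant built? The tetrazole `C[n:8]1[n:9][n:4][c:2](-c2ccc(-c3ccco3)cc2)[n:1]1` has a five-membered ring of four nitrogens and one carbon. Read round it, the ring runs N8, N9, N4, C2, N1 and back to N8. C2 has N1 and N4 as neighbours, and N8 has N1 and N9. N1 stands between the two substituted ring atoms.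

Which bonds of that ring are cut? Two bonds break, C2-N4 and N8-N9, in the same step. These two cuts divide the ring into two fragments. One holds N9 and N4, with no substituent on either. The other holds C2, N1 and N8, with the aryl group and the methyl group still in place.

What is new in the products? The ring is gone. N9-N4 is drawn as a triple bond in dinitrogen, `N#N`. The open chain `C[N-:8][N+:1]#[C:2]c1ccc(-c2ccco2)cc1` has C2-N1 drawn as a triple bond, and N1 remains joined to N8. N1 now bears a formal positive charge, and N8 bears a formal negative charge beside its methyl group.

Counted from the reactant at its lowest located minimum: electronic energies, gas phase, geometries from B3LYP-D3(BJ)/def2-SVP throughout. 50.6 kcal/mol at M06-2X/def2-TZVP, 51.8 kcal/mol at ωB97M-V/def2-TZVP: this step's barrier moves by +1.2 kcal/mol between the two. Of its class 171 steps are computed alike: for them that move has a median of +1.3 kcal/mol, and eight of ten lie between +0.7 kcal/mol and +1.8 kcal/mol: this step lies inside that span. For a next step of this class computed alike: add the class's median to the barrier at M06-2X/def2-TZVP and allow for 0.6 kcal/mol: in eight of ten or more of these steps the sum lay that near the barrier at ωB97M-V/def2-TZVP. On this step itself 50.6 kcal/mol with the median added gives 51.9 kcal/mol, 0.1 kcal/mol from the 51.8 kcal/mol at ωB97M-V/def2-TZVP: within that allowance; without the median added the miss is 1.2 kcal/mol; this step is itself among the 171 steps counted.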